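The forecaster had the two drawn structures, the list of bonds that change, the method and the question. It had no geometry and no energy. The starting material is `Clc1ccccc1[C@@H:1]([CH:6]=[CH2:4])[O:8][C:2]#[N:5]`, and it goes to `Clc1ccccc1/[CH:1]=[CH:6]\[CH2:4][N:5]=[C:2]=[O:8]`. C1 carries the chlorophenyl ring, the vinyl group and the cyanate oxygen O8. In the product the nitrogen N5 sits on C4, the old end of the vinyl group. N5-C4 forms and O8-C1 breaks. C1-C6 and O8-C2 rise to double bonds, C6-C4 drops to a single bond, and C2-N5 drops from a triple to a double bond. The reacting atoms C1, C6, C4, N5, C2 and O8 make a ring of six at the transition state.

From these drawings the forecaster reasoned that all the bond changes would happen in one pass through that ring. It thought that the stretching bond at C1 would leave some positive character there, and that the aryl ring and the growing double bond next to it would spread this out. The forecaster argued that the chlorine would blunt this help a little. The forecaster judged the isocyanate to be the more stable isomer, so it expected nothing that would pull the saddle point toward the product side. It expected the cis alkene to cost something in the ring. From all this it guessed a central transition state. The breaking carbon-oxygen bond should then be somewhat shorter than the forming nitrogen-carbon bond. The barrier was expected to allow reaction at room temperature.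

Now the geometry of the optimised saddle point, which has a single imaginary frequency of 216i cm-1. At the oxygen end of the ring the computed path has an O8-C1 distance of 1.48 Å at the reactant end of the path and an O8-C1 distance of 2.04 Å at the transition state. The forecast of 2.05 Å for O8-C1 was 0.01 Å too long, which counts as a hit. The other end of the ring is where nitrogen meets carbon, and there the calculation finds an N5-C4 distance of 2.59 Å, against an N5-C4 distance of 1.45 Å at the product end of the path. For this contact, the blind forecast of 2.15 Å for N5-C4 at the transition state was 0.44 Å too short.

Lengths say where the atoms are; how much bonding is left or already there needs another measure. A word on terms: by bond order is meant the Wiberg bond order in the IAO basis, by charge the IAO charge, at B3LYP-D3(BJ)/def2-SVP. At the leaving oxygen, O8-C1 has made 61% of its change in bond order at the transition state. At the arriving nitrogen, N5-C4 has made 13% of its change in bond order. In the computed structure on average the two forming and breaking bonds stand at 37% of their change in bond order. On the place of the saddle point along the way, the blind forecast that the transition state would be central does not hold: the saddle point is early.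

What remains is the height of the climb. For the energy, what follows is free energy (low modes after Grimme, 1 atm) at ωB97M-V/def2-TZVP on geometries from B3LYP-D3(BJ)/def2-SVP in the gas phase wherever nothing else is named, with each barrier counted from the reactant at its lowest located minimum. The rearrangement comes with a reaction energy in free energy (low modes after Grimme, 1 atm) between the separate, relaxed molecules of the two sides at ωB97M-V/def2-TZVP//B3LYP-D3(BJ)/def2-SVP in the gas phase that comes to -26.1 kcal/mol. To get over the top the molecule needs a barrier in free energy (low modes after Grimme, 1 atm) above the reactant at its lowest located minimum at ωB97M-V/def2-TZVP//B3LYP-D3(BJ)/def2-SVP in the gas phase that comes to 20.2 kcal/mol. The blind forecast of 23.0 kcal/mol for the barrier in free energy (low modes after Grimme, 1 atm) above the reactant at its lowest located minimum at ωB97M-V/def2-TZVP//B3LYP-D3(BJ)/def2-SVP in the gas phase was 2.8 kcal/mol too high.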